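How high is the barrier in front of the one new carbon-carbon bond in this step? Here is the step, with the reacting atoms labelled: `o1c([c:6]c(N(C[CH:9]=[CH2:1])C(n2c3c(cc2)cc(cc3)Oc2ncnc3c2CNC3)=O)n1)C1(CC1)CO>>[CH2:1]1[c:6]2c(C3(CC3)CO)onc2N(C[CH:9]1)C(n1ccc2cc(Oc3ncnc4c3CNC4)ccc21)=O`. This is a six-membered ring closure by an aryl radical onto an allyl group.

Take the left side. C6 is the carbon drawn with the unpaired electron, in the five-membered ring that holds oxygen and nitrogen. On one side of it stands the ring carbon that bears a cyclopropane with a hydroxymethyl group. On the other side stands the ring carbon that bears the nitrogen of the allyl group. That nitrogen also carries a carbonyl group, which links it to the rest of the molecule. The allyl chain holds C9 and C1, and C1 is its terminal methylene.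

Now the right side. C1-C6 is the new bond, and C1-C9 turns into a single bond. In the product, C9 carries the unpaired electron.

What do these two bonds look like at the transition state? How wide is the gap between C1 and C6 there, and how far has the double bond between C1 and C9 stretched? The alkene of the reactant has C1-C9 at 1.32 Å at the start of the path. The transition state shows C1-C6 at 2.38 Å at the transition state, alongside a C1-C9 distance of 1.34 Å at the saddle. The product has a C1-C6 length of 1.50 Å at the product end of the path and a C1-C9 distance of 1.49 Å at the path's product end.

That brings us to the energy. For the numbers below, the zero is the starting minimum, in gas-phase electronic energy. The source of both geometries and energies is OrbMol v2, which is a neural network potential. This closure faces a barrier that comes to 6.3 kcal/mol. And where does the step come out? The calculation closes it with a reaction energy of -41.6 kcal/mol from start to end of the path. The barrier rests on a single starting conformer. The potential imitates ωB97M-V/def2-TZVPD.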